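The question is which bonds change in the step `C[Si](C)(C)O/[CH:5]=[CH:9]/[CH2:6][B:1]1OCCO1>>C[Si](C)(C)O[C@H:5]([CH:9]=[CH2:6])[B:1]1OCCO1` and how high its barrier is.

On C5 of the reactant sit a hydrogen and the trimethylsilyloxy group, attached through its oxygen. C5 is double-bonded to C9, which carries one hydrogen and is also bonded to C6, a methylene carbon. The silyloxy oxygen and C6 are drawn trans across this double bond. C6 carries the boron atom B1. The boron atom stands in a five-membered ring with two oxygen atoms and two methylene carbons, so it has three bonds: two to oxygen and one to carbon.

In the product the same boron ring is bonded to C5, which keeps its hydrogen and its silyloxy oxygen. C9 and C6 now form a vinyl group on C5, with C6 as the terminal methylene. C5 bears four different groups, so it is a stereocentre, and the product is drawn as one enantiomer.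

Reading the two structures side by side gives the changes. B1-C5 forms and B1-C6 breaks. C6-C9 rises to a double bond, and C9-C5 drops to a single bond. Boron thus passes from one end of the three-carbon chain to the other, from the methylene carbon to the carbon that bears oxygen, and the double bond shifts by one position. Boron has three bonds on both sides of the reaction. The silicon-oxygen bond, the boron-oxygen bonds and the ring are drawn alike in both structures. Neither structure bears a formal charge, and only one molecule takes part. What remains is how high the barrier of this shift is.

Each number in a solvent rests on single points at the gas-phase geometries, in electronic energy at B3LYP-D3(BJ)/def2-SVP, and is set against the gas phase; the barrier is counted from the minimum at the reactant end of the path; up to 0.5 kcal/mol counts as about the same.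

For this shift of boron the calculation gives a barrier of 43.6 kcal/mol in the gas phase.

In acetonitrile the conductor-like model raises the barrier by 0.7 kcal/mol and SMD raises it by 1.0 kcal/mol.

In toluene the conductor-like model raises the barrier by 0.3 kcal/mol and SMD raises it by 0.6 kcal/mol: the first counts as about the same as in the gas phase.

In the conductor-like model the barrier comes out about the same in acetonitrile and in toluene: 0.4 kcal/mol apart.

The charges are IAO charges.

The labelled atoms are the boron atom B1 and the chain carbons C5, C9 and C6, and at them B1-C5 forms, B1-C6 breaks, C6-C9 rises to a double bond and C9-C5 drops to a single bond.

The labelled atoms bear 0.24 e less charge, whatever its sign, at the transition state than at the reactant end of the path.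

Take 100 steps computed alike whose labelled atoms bear over 0.10 e less charge, signs aside, at the transition state: acetonitrile in the conductor-like model lowers the barrier in 31 of them, leaves it about the same in 35 and raises it in 34; this step is among the 34 with the higher barrier; in SMD acetonitrile raises this step's barrier.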